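`C[C:8](C)=[S+:4][O-:9].O=C/[CH:2]=[CH:7]/c1ccco1>>C[C:8]1(C)[S:4][O:9][C@@H:7](c2ccco2)[C@@H:2]1C=O`

`C[C:8](C)=[S+:4][O-:9].CC/[CH:7]=[CH:2]/C=O>>CC[C@@H:7]1[O:9][S:4][C:8](C)(C)[C@H:2]1C=O`

The pair shown is made of two reactions of a single class: from left to right as drawn, a 1,3-dipolar cycloaddition of a sulfine (a thiocarbonyl oxide) to an alkene each time.

Same in both: the left-hand side has the sulfine `C[C:8](C)=[S+:4][O-:9]`, with two methyl groups on C8, a double bond C8-S4, and O9 on S4, plus an alkene with its double bond C2-C7 and a formyl group on C2. Formal charges on the sulfine: plus on S4, minus on O9. Each right-hand side is one molecule, a saturated ring of five atoms running C8, S4, O9, C7, C2 and back to C8.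

New on the right: C8-C2 forms and O9-C7 forms. C8-S4 drops to a single bond, and C2-C7 drops to a single bond. The formal charges are gone. Note for later: nothing leaves, so each right-hand side holds exactly the atoms of its left-hand side.

The one changed group stands on C7. In the 2-furyl member it is a 2-furyl group, an aromatic ring of five atoms with one oxygen, bonded to C7 through the ring carbon beside that oxygen. In the ethyl member it is an ethyl group, bonded to C7 through its methylene carbon. On both sides, then, the group sits directly on an atom whose bonds change: on the left, the alkene end without the formyl group; on the right, the ring carbon bonded to O9.

The same structures, those optimised in the gas phase, are used in both media; both reaction energies are defined alike: the difference between the separate, relaxed molecules of the two sides, with the left-hand side subtracted; the level B3LYP-D3(BJ)/def2-SVP and electronic energy are common to the four reaction energies; lower means more negative or less positive, and a lower member is named only where the two differ by more than 1.0 kcal/mol.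

In the gas phase, -26.2 kcal/mol is computed as the reaction energy of the 2-furyl member, -33.9 kcal/mol as that of the ethyl member, so that the ethyl member lies 7.7 kcal/mol lower.

In a conductor-like polarizable continuum model of toluene the 2-furyl member shows a reaction energy of -23.6 kcal/mol, the ethyl member one of -31.7 kcal/mol: a difference of 8.1 kcal/mol, and the ethyl member lies lower.

Subtracting the 2-furyl member's reaction energy from the ethyl member's gives the energy of a formal exchange: the ethyl member's reaction forwards, the 2-furyl member's backwards.

The shifts from the gas phase to the conductor-like model of toluene are +2.6 kcal/mol (the 2-furyl member) and +2.2 kcal/mol (the ethyl member): the difference goes from -7.7 kcal/mol to -8.1 kcal/mol, a change of 0.4 kcal/mol.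

For this class the count runs over 480 pairs, which draw on 376 reactions: this change of medium shifts a reaction energy by 1.8 kcal/mol and the difference within a pair by 0.3 kcal/mol, median sizes; in eight pairs out of ten the difference changes by at most 0.5 kcal/mol; of 374 pairs with a lower member in the gas phase, that member is still the lower in the conductor-like model of toluene in 364, the other one in none, and the call is too close in 10; this pair is part of that count.

If a further pair from the class is to be judged, the difference in the gas phase is kept as the estimate in the conductor-like model of toluene, with 0.5 kcal/mol either way covering eight cases out of ten; of the 374 ranked pairs the ranking survives in 364; the 0.3 kcal/mol of a difference compares with 1.8 kcal/mol for a reaction energy on its own: at least double; what is measured is the change of medium, not the error of the continuum model.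

Held against that rule, this pair's difference changes by 0.4 kcal/mol, within the rule's 0.5 kcal/mol; and the ethyl member keeps the lower reaction energy from the gas phase to the conductor-like model of toluene.

How often such an estimate holds was counted on some computed cases of the class; for further cases it may hold less often.

Oxidised sulfur needs a larger basis than def2-SVP. On the same geometries the more reliable ωB97M-V/def2-TZVP gives gas-phase reaction energies of -22.3 kcal/mol for the 2-furyl member and -27.8 kcal/mol for the ethyl member.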